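In `C=C[C:3]#[N+:9][O-:6].C[C:2](C)=[N:1]C(F)(F)F>>C=C[C:3]1=[N:9][O:6][C:2](C)(C)[N:1]1C(F)(F)F` two new bonds have to be made, C3-N1 and O6-C2. No atom leaves either molecule. C3-N9 is drawn triple on the left and double on the right, and N1-C2 drops to a single bond. C2 carries its two methyl groups into the product, N1 its trifluoromethyl group and C3 its vinyl group. As drawn, from left to right, this step is a 1,3-dipolar cycloaddition of a nitrile oxide to an imine.

At the saddle point the reacting atoms C3, N9, O6, C2 and N1 form a ring of five atoms. That saddle point and the minima on both sides were optimised at B3LYP-D3(BJ)/def2-SVP, and every other level here is a single point on those geometries.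

When I read a barrier in a paper, I look for the level beside it. How high is the barrier for this pair? How much energy does the closed ring give back? And how far apart do those numbers stand from one level to the next?

Unless something else is named, barriers are counted from the separated molecules and given in electronic energy, in the gas phase, at B3LYP-D3(BJ)/def2-SVP. For this pair the calculation gives a barrier of 6.3 kcal/mol at B3LYP-D3(BJ)/def2-SVP in the gas phase, in electronic energy, above the separated molecules. Between the two ends of the step lies a reaction energy of -37.9 kcal/mol at B3LYP-D3(BJ)/def2-SVP in the gas phase, in electronic energy, between the separate, relaxed molecules of the two sides.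

Now the basis set alone: next in line is B3LYP-D3(BJ)/def2-TZVP, a single point on the same structures. This pair now faces a barrier of 11.2 kcal/mol at B3LYP-D3(BJ)/def2-TZVP//B3LYP-D3(BJ)/def2-SVP in the gas phase, in electronic energy, above the separated molecules. The two ends of the step are separated by a reaction energy of -30.1 kcal/mol at B3LYP-D3(BJ)/def2-TZVP//B3LYP-D3(BJ)/def2-SVP in the gas phase, in electronic energy, between the separate, relaxed molecules of the two sides. In electronic energy in the gas phase, the change from B3LYP-D3(BJ)/def2-SVP to B3LYP-D3(BJ)/def2-TZVP//B3LYP-D3(BJ)/def2-SVP raises the barrier, counted from the separated molecules, by 4.9 kcal/mol.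

Now another functional on that same basis set, M06-2X/def2-TZVP. With it the step shows a barrier of 14.0 kcal/mol at M06-2X/def2-TZVP//B3LYP-D3(BJ)/def2-SVP in the gas phase, in electronic energy, above the separated molecules. The step as a whole comes with a reaction energy of -39.0 kcal/mol at M06-2X/def2-TZVP//B3LYP-D3(BJ)/def2-SVP in the gas phase, in electronic energy, between the separate, relaxed molecules of the two sides. In electronic energy in the gas phase, the change from B3LYP-D3(BJ)/def2-SVP to M06-2X/def2-TZVP//B3LYP-D3(BJ)/def2-SVP raises the barrier, counted from the separated molecules, by 7.7 kcal/mol.

The final single point on my list assigns the step a barrier of 11.2 kcal/mol at PBE0-D3(BJ)/def2-TZVP//B3LYP-D3(BJ)/def2-SVP in the gas phase, in electronic energy, above the separated molecules. The step as a whole carries a reaction energy of -37.8 kcal/mol at PBE0-D3(BJ)/def2-TZVP//B3LYP-D3(BJ)/def2-SVP in the gas phase, in electronic energy, between the separate, relaxed molecules of the two sides. In electronic energy in the gas phase, the change from B3LYP-D3(BJ)/def2-SVP to PBE0-D3(BJ)/def2-TZVP//B3LYP-D3(BJ)/def2-SVP raises the barrier, counted from the separated molecules, by 4.9 kcal/mol.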